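`O=[C:7]([CH:9]=[N+:5]=[N-:1])[CH2:4]C1OCCO1>>[N:1]#[N:5].O=[C:7]=[CH:9][CH2:4]C1OCCO1`

`CC(C)(C)OC(=O)[CH2:4][C:7](=O)[CH:9]=[N+:5]=[N-:1]>>CC(C)(C)OC(=O)[CH2:4][CH:9]=[C:7]=O.[N:5]#[N:1]`

Taken from left to right as drawn, each of the two reactions is a Wolff rearrangement.

The 1,3-dioxolan-2-yl member and the tert-butoxycarbonyl member share one reacting core and undergo one and the same change of bonds. On the left-hand side of each stands a ketone: its carbonyl carbon C7 carries the diazo carbon C9, which bears N5 and N1, and on its other side the methylene carbon C4. On the right-hand side of each stand two molecules: a nitrogen molecule made of N5 and N1, and a ketene in which C7 is double-bonded to C9 and C9 holds C4. The right-hand side has a new bond, C4-C9. Gone are C4-C7 and C9-N5. C7-C9, drawn single on the left, rises to a double bond, and N5-N1, drawn double on the left, is a triple bond on the right. The one group that is changed is the one on C4. In the 1,3-dioxolan-2-yl member it is a five-membered ring with two oxygen atoms, joined to C4 through the ring carbon between them. In the tert-butoxycarbonyl member it is an ester group, joined to C4 through its carbonyl carbon. On both sides of each reaction that group sits directly on C4, itself an atom whose bonds change.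

Lower means further towards the negative; at 1.0 kcal/mol or less apart, two reaction energies are too close to call; at neither level is a structure relaxed again: reactants and products stand as optimised at B3LYP-D3(BJ)/def2-SVP; for both members the reaction energy is taken between the separate, relaxed molecules of the two sides, right-hand side less left-hand side; neither the kind of energy nor the medium changes: each number is an electronic reaction energy in the gas phase.

At B3LYP/def2-SVP the 1,3-dioxolan-2-yl member shows a reaction energy of -26.1 kcal/mol, the tert-butoxycarbonyl member one of -24.0 kcal/mol; the 1,3-dioxolan-2-yl member's reaction energy is the lower of the two, by 2.1 kcal/mol.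

Taken at B3LYP-D3(BJ)/def2-SVP, the reaction energy is -23.7 kcal/mol in the 1,3-dioxolan-2-yl member's case and -22.0 kcal/mol in the tert-butoxycarbonyl member's; the 1,3-dioxolan-2-yl member's reaction energy is the lower of the two, by 1.7 kcal/mol.

Run the tert-butoxycarbonyl member's reaction forwards and the 1,3-dioxolan-2-yl member's backwards, on paper: the energy of that exchange is the tert-butoxycarbonyl member's reaction energy less the 1,3-dioxolan-2-yl member's.

The 1,3-dioxolan-2-yl member's reaction energy shifts by +2.4 kcal/mol between B3LYP/def2-SVP and B3LYP-D3(BJ)/def2-SVP; the tert-butoxycarbonyl member's shifts by +2.0 kcal/mol; the difference reads +2.1 kcal/mol at B3LYP/def2-SVP and +1.7 kcal/mol at B3LYP-D3(BJ)/def2-SVP and so changes by 0.4 kcal/mol.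

Within the class (135 counted pairs from 108 reactions), a reaction energy shifts by 2.8 kcal/mol in the median, a difference by 0.5 kcal/mol (sizes only); eight in ten differences change by 0.9 kcal/mol at most; ranking is possible at B3LYP/def2-SVP for 73 pairs: at B3LYP-D3(BJ)/def2-SVP the ranking comes out the same in 49, opposite in none, too close to call in 24; the pairs counted for the class include this pair.

In the case of one more pair from this class, take the difference as it stands at B3LYP/def2-SVP and use that value at B3LYP-D3(BJ)/def2-SVP: eight pairs out of ten stay within 0.9 kcal/mol; the ranking is kept in 49 of 73 ranked pairs; a difference changes by 0.5 kcal/mol in the median, a reaction energy on its own shifts by 2.8 kcal/mol: at least twice as much; agreement between the two settings is counted; the accuracy of either level is a separate matter.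

Held against that rule, this pair's difference changes by 0.4 kcal/mol, within the rule's 0.9 kcal/mol; the ranking is the same both times: the 1,3-dioxolan-2-yl member lies lower at B3LYP/def2-SVP and at B3LYP-D3(BJ)/def2-SVP.

How often such an estimate holds was counted on some computed cases of the class; for further cases it may hold less often.

With the geometries unchanged, a better level, ωB97M-V/def2-TZVP, gives reaction energies of -35.3 kcal/mol for the 1,3-dioxolan-2-yl member and -32.8 kcal/mol for the tert-butoxycarbonyl member.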